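We begin at the bond between a carbonyl carbon and a nitrogen holding two carbon groups. On the board go `[C:2]([c:7]1[cH:4]n(c2ccccc12)CC)([N:1]([C@H:3](C)c1ccc(F)cc1)[CH3:5])=[O:6]`, case A, and `[O:9]=[C:8]([c:10]1c2ncccc2n(Cc2ccc(cc2)-c2cnn(C)c2)c1)[N:11]([CH3:13])[CH:12]1CCCC[CH2:14]1`, case B. In each the step is a rotation about the bond from carbon to nitrogen in a tertiary amide. We read off what the two share: in each, the carbonyl carbon sits on a carbon of a five-membered ring, that ring is fused to a six-membered ring, and a methyl group sits on the amide nitrogen. What differs is the other group on that nitrogen: in case A, C3 carries a methyl group and a para-fluorophenyl ring, while in case B, C12 belongs to a saturated six-membered ring. The fused six-membered ring of case B holds a nitrogen as well, whereas that of case A is all carbon. Both geometries and energies were computed with OrbMol v2 (a neural network potential). With two different groups on each nitrogen, the two sides of the amide are distinct, and a turn about the bond swaps them.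

We walk case A round first. The side of O6 of case A is held by C5 in the starting form and by C3 in the final form. The torsion angle O6-C2-N1-C5 of case A moves from about 0° through 76° at the top of the barrier to about 155°, and in the starting form the dihedral angle O6-C2-N1-C3 of case A is about -140°, at the top of the barrier -55°, in the final form about -10°. At the top of the barrier both groups on N1 of case A lean toward O6, one on each face of the carbonyl plane. Now we put the ruler on the bonds around the carbonyl carbon, whose ring partner here is C7. In the starting form C2-N1 of case A is 1.39 Å, at the top of the barrier 1.44 Å, in the final form 1.37 Å. At the top of the barrier C2-C7 of case A comes to 1.45 Å; it is 1.48 Å in the starting form and 1.48 Å in the final form, and C2-O6 of case A is 1.22 Å in the starting form, 1.21 Å at the top of the barrier and 1.22 Å in the final form. The total of the bond angles around N1 of case A is 350° in the starting form, about 340° at the top of the barrier and 358° in the final form. A turn about C7-C2 of case A comes with the motion; the twist about C7-C2 (zero when flat) of case A moves from about 50° through about 10° at the top of the barrier to about 35°. We leave the geometry and turn to the energy scale. Barriers start from the starting form, in gas-phase electronic energy. We mark a saddle point 7.4 kcal/mol above the start for case A on the board. A single starting conformer stands behind each barrier. The end minus the start of case A is 0.9 kcal/mol, too little to call one the lower. OrbMol v2 mimics ωB97M-V in def2-TZVPD.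

We run the same walk on case B, where the ring partner of the carbonyl carbon is C10 and the ring on C12 gives the nitrogen a second axis to watch. C12 and C13 of case B trade places: C12 is on the side of O9 in the starting form, C13 in the final form. The dihedral angle O9-C8-N11-C13 of case B moves from about 160° through 69° at the top of the barrier to about 0°, and at the top of the barrier the torsion O9-C8-N11-C12 of case B comes to -64°; it is about -5° in the starting form and about -150° in the final form. At the top of the barrier both groups on N11 of case B lean toward O9, one on each face of the carbonyl plane. C8-N11 of case B reads 1.43 Å at the top of the barrier, against 1.36 Å in the starting form and 1.37 Å in the final form, and C8-O9 of case B reads 1.21 Å at the top of the barrier, against 1.23 Å in the starting form and 1.22 Å in the final form. In the starting form the total of the bond angles around N11 of case B is 359°, at the top of the barrier about 340°, in the final form 355°. A turn about C8-C10 of case B comes with the motion. The group joined through N11-C12 of case B turns as well; the torsion C13-N11-C12-C14 of case B is about -95° in the starting form, -60° at the top of the barrier and about -95° in the final form. On the energy scale we write a climb of 14.1 kcal/mol to the saddle point for case B and a barrier of 10.4 kcal/mol for the way back of case B. The step of case B ends 3.7 kcal/mol above its start. A single saddle point was computed per molecule, and more may exist.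

Now we set the two climbs side by side. Case B has the higher barrier, 6.7 kcal/mol above that of case A. We keep the whole drawings in view here, with the ethyl group on the ring nitrogen of case A and the benzyl group with its methylated pyrazole ring on that of case B. These molecules differ in more than the groups next to the axis.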